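A forecaster looking at this step could see the structures and the bonds that change, and could see no number of the calculation. The reaction as drawn is `[N-:8]=[N+:2]=[O:3].Clc1ccccc1C[C:6]#[CH:1]>>Clc1ccccc1C[c:6]1[n:8][n:2][o:3][cH:1]1`. The step drawn here, read from left to right, is a 1,3-dipolar cycloaddition of nitrous oxide to an alkyne. Partner A is `[N-:8]=[N+:2]=[O:3]`, which bears N2, O3 and N8, and partner B is `[CH:1]#[C:6]Cc1ccccc1Cl`, which bears C1 and C6.

What can be read off the drawing? Two bonds form, O3-C1 and N8-C6. The triple bond of partner B lies between C1 and C6. C6 carries a methylene group with a chlorinated benzene ring on it, and C1 carries a hydrogen. The product is a ring of five atoms.

What barrier should such a pair face? The forecaster judged nitrous oxide to be a weak dipole with a strongly bound pi system. It reasoned that the alkyne would be unactivated, with the chlorophenyl group one saturated carbon away from the triple bond. The forecaster concluded that both points would push the barrier up.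

What lengths should the two new bonds have at the saddle point? The forecaster reasoned that N8 would act as the nucleophilic terminus (probably a mistake, since in nitrous oxide that is usually the oxygen) and attack the more electrophilic internal carbon C6. On the same premise, it thought the oxygen a poor electrophilic terminus. The forecaster expected N8-C6 to be the shorter of the two forming bonds at the saddle point.

Where should the saddle point lie along the path? The forecaster reasoned that the reaction would release only a modest amount of energy and that both partners would have to bend considerably, so the transition state should be central.

Now the calculation. How many stages has the path? The path runs in one stage.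

What does the climb cost each molecule? Energies come in here, and one convention covers them: unless something else is named, an energy here is an enthalpy at ωB97M-V/def2-TZVP on geometries from B3LYP-D3(BJ)/def2-SVP in the gas phase and a barrier is counted from the separated molecules. The 30.2 kcal/mol of electronic energy to distort partner A, the 9.9 kcal/mol of electronic energy to distort partner B and the electronic interaction energy of -16.2 kcal/mol between them add up to the barrier of 23.9 kcal/mol in electronic energy above the separated molecules at B3LYP-D3(BJ)/def2-SVP in the gas phase. Between the two partners, the electronic distortion energy of partner A at B3LYP-D3(BJ)/def2-SVP in the gas phase, 30.2 kcal/mol, is larger than that of partner B, 9.9 kcal/mol.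

How high is the barrier in the end? The calculation arrives at a barrier that comes to 29.3 kcal/mol in enthalpy above the separated molecules at ωB97M-V/def2-TZVP//B3LYP-D3(BJ)/def2-SVP in the gas phase. The blind forecast of 28.0 kcal/mol for the barrier in enthalpy above the separated molecules at ωB97M-V/def2-TZVP//B3LYP-D3(BJ)/def2-SVP in the gas phase came out 1.3 kcal/mol too low, which counts as a hit. Beyond the saddle point lies a reaction energy of -42.8 kcal/mol in enthalpy between the separate, relaxed molecules of the two sides at ωB97M-V/def2-TZVP//B3LYP-D3(BJ)/def2-SVP in the gas phase.

What lengths do the new bonds reach? The path closes the ring with O3-C1 measuring 1.33 Å at the product end of the path and N8-C6 measuring 1.38 Å. At the saddle point, the new oxygen-carbon bond shows O3-C1 measuring 2.12 Å at the transition state. The forecast of 2.35 Å for O3-C1 came out 0.23 Å too long. The new nitrogen-carbon bond shows N8-C6 measuring 2.05 Å. The forecast of 2.15 Å for N8-C6 came out 0.10 Å too long, which counts as a hit.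

What state are the bonds in at the saddle point? One convention is needed for that question: by bond order is meant the Wiberg bond order in the IAO basis, by charge the IAO charge, at B3LYP-D3(BJ)/def2-SVP. The optimised structure has an O3-C1 bond order of 0.29 at the transition state and an N8-C6 bond order of 0.36. Inside the two partners it has an O3-N2 bond order of 1.43, an N2-N8 bond order of 2.13 and a C1-C6 bond order of 2.48.

Has charge moved between the molecules? In the calculation, partner A has taken up 0.10 e of charge at the transition state, and partner B has given up 0.10 e of charge at the transition state.

Where, then, does the saddle point lie? O3-C1 stands at 25% of its change in bond order at the transition state, and N8-C6 stands at 29% of its change in bond order. On average the two forming bonds stand at 27% of their change in bond order. The blind forecast that the transition state would be central does not hold: the saddle point is early.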